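Begin at the reactant end of the path and trust only what is drawn: `Clc1ncc[c:4](=[O:9])[nH:2]1.[OH2:8]>>Clc1ncc[c:4]([OH:9])[n:2]1.[OH2:8]`. The left side holds two molecules. One is a six-membered ring with two ring nitrogens, and the carbon between them bears a chlorine. N2 bears H2; C4, its ring neighbour, bears O9 by a double bond. The other is a water molecule, O8 with H8 among its hydrogens. On the right side of the arrow the former H8 stands on O9, the former H2 stands on O8, and the ring nitrogen N2 has lost its hydrogen. As drawn, from left to right, this step is a tautomerisation by a 1,3-proton shift over one relay molecule. Count what that demands. Two bonds form, H2-O8 and O9-H8. Two bonds break, H2-N2 and O8-H8. C4-O9 drops to a single bond. The drawing gives the two ends and leaves open the road between them, and a careful reader will take that road one atom at a time. Terms come next. Here the level is B3LYP-D3(BJ)/ma-def2-SVP (with p functions on hydrogen) in a conductor-like polarizable continuum model of water, energies are told in electronic energy and a barrier is measured from the complex of the two partners, save where something else is named; the geometries were optimised in that medium too. Bond orders are Wiberg bond orders in the IAO basis and charges are IAO charges.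

Where do H2 and H8 stand? In the calculation, at 5% of the stretch of the path in which the bonds change, the electronic energy at B3LYP-D3(BJ)/ma-def2-SVP (with p functions on hydrogen) in a conductor-like polarizable continuum model of water is 1.3 kcal/mol above the complex of the two partners, with H2-O8 at 1.69 Å (bond order 0.12), O9-H8 at 1.72 Å (0.12), H2-N2 at 1.04 Å (0.75), O8-H8 at 0.99 Å (0.75).

And where does the transition state lie? Early or late is judged here by the bond orders: on average the four forming and breaking bonds have come 46% of their way at the transition state (early under 40%, late over 60%), which makes it central; the place on the way, in per cent of the stretch, is a second measure. 49% of the stretch of the path in which the bonds change lies before the transition state.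

How high is that transition state? The calculation finds a 12.5 kcal/mol barrier at B3LYP-D3(BJ)/ma-def2-SVP (with p functions on hydrogen) in a conductor-like polarizable continuum model of water, in electronic energy, above the complex of the two partners. Beside it stands a 13.8 kcal/mol barrier at ωB97M-V/def2-TZVP//B3LYP-D3(BJ)/ma-def2-SVP (with p functions on hydrogen) in a conductor-like polarizable continuum model of water, in electronic energy, above the complex of the two partners.

Take the bonds at H8 now, O9-H8 forming and O8-H8 breaking. Do these two change one after the other? Along the path O9-H8 and O8-H8 change together.

The hydrogen H2 gets the same questioning: it has to leave N2 for O8. Where does H2-N2 reach the midpoint of its change? H2-N2 reaches half of its change at 45% of the stretch of the path in which the bonds change. And H2-O8? H2-O8 reaches half of its change at 44% of that stretch.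

Then look at the two new bonds, H2-O8 and O9-H8. What do their lengths say further along the path? At 76% of the stretch of the path in which the bonds change, the electronic energy at B3LYP-D3(BJ)/ma-def2-SVP (with p functions on hydrogen) in a conductor-like polarizable continuum model of water is 4.9 kcal/mol above the complex of the two partners, with H2-O8 at 1.00 Å (bond order 0.71), O9-H8 at 1.02 Å (0.64), H2-N2 at 1.67 Å (0.16), O8-H8 at 1.49 Å (0.22). The path goes on beyond the point at 76% of that stretch: the energy there is still 3.3 kcal/mol above the minimum at the product end of the path. The reaction as drawn comes out with a reaction energy of 1.6 kcal/mol at B3LYP-D3(BJ)/ma-def2-SVP (with p functions on hydrogen) in a conductor-like polarizable continuum model of water, in electronic energy, between the minima at the two ends of the path.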